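Which groups sit at the reacting atoms of `CC[CH:2]=[N+:5]=[N-:8].NC(=O)[CH:6]=[CH2:3]>>CC[C@@H:2]1[N:5]=[N:8][C@@H:6](C(N)=O)[CH2:3]1`?

As drawn, from left to right, this step is a 1,3-dipolar cycloaddition of a diazo compound to an alkene.

On the left stand two molecules. The diazo compound `CC[CH:2]=[N+:5]=[N-:8]` has an ethyl group and one hydrogen on C2. C2 is double-bonded to N5, which bears the positive formal charge, and N5 is double-bonded to the terminal N8, which bears the negative one. The partner, acrylamide `[CH2:3]=[CH:6]C(N)=O`, has a double bond between C3 and C6. C3 is a methylene end with two hydrogens, and C6 carries one hydrogen and the amide group, joined through its carbonyl carbon.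

What stands on the right? One molecule, `CC[C@H:2]1[CH2:3][C@H:6](C(N)=O)[N:8]=[N:5]1`, a ring of five atoms with no formal charges: C2, N5, N8, C6 and C3 in turn. A double bond joins N5 and N8 in this ring, and C2 and C6 are its two stereocentres.

Which bonds are new? There are two: C2-C3 forms and N8-C6 forms.

Which bonds are gone? No bond is lost outright. C2-N5 drops to a single bond, and C3-C6 drops to a single bond.

One set of geometries, optimised at B3LYP-D3(BJ)/def2-SVP, serves both levels; a reaction energy is the difference between the separate, relaxed molecules of the two sides; electronic energies in the gas phase are used throughout. This step's reaction energy is -38.6 kcal/mol at B3LYP-D3(BJ)/def2-SVP and -43.5 kcal/mol at ωB97M-V/def2-TZVP: the reaction energy shifts by -4.9 kcal/mol. Within the class, over 719 counted steps, the same change of level shifts the reaction energy by -5.9 kcal/mol in the median, by -7.4 kcal/mol to -4.4 kcal/mol in eight of ten; this step is among those counted and lies inside that span. As to a further step of the class, the estimate of the reaction energy at ωB97M-V/def2-TZVP is the value at B3LYP-D3(BJ)/def2-SVP less 5.9 kcal/mol, allowing 1.5 kcal/mol (how far that span reaches from its median); it is the shift's spread that the margin measures: how near either level comes to the true value is another matter. On this step: -38.6 kcal/mol less 5.9 kcal/mol gives -44.5 kcal/mol; at ωB97M-V/def2-TZVP the calculation gives -43.5 kcal/mol; the two values lie 1.0 kcal/mol apart, inside the margin.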